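`C=[C:7]([CH3:1])[CH:8](C)[N:6]=O`

Question: what does replacing the hydrogen on C8 by a methyl group do to the barrier of this fragmentation, and what differs at the two transition states?

Read the structures as drawn. In the methyl member, `C=[C:7]([CH3:1])[CH:8](C)[N:6]=O`, C8 carries the nitroso nitrogen N6, a methyl group and a hydrogen, and it is bonded to C7. C7 bears the methyl carbon C1 and a double bond to a terminal methylene carbon. In the hydrogen member, `C=[C:7]([CH3:1])[CH2:8][N:6]=O`, the methyl group on C8 is replaced by hydrogen and nothing else is changed. The whole step for the methyl member is `C=[C:7]([CH3:1])[CH:8](C)[N:6]=O>>C=[C:7]=[CH:8]C.O=[N:6][CH3:1]`. Between reactant and products C1-N6 forms, C1-C7 breaks, C8-N6 breaks, and C8-C7 rises to a double bond. The four reacting atoms C1, C7, C8 and N6 form a ring of four atoms at the transition state. The products are an allene and a nitroso compound, `CN=O`. The varied group sits directly on a reacting atom, C8, which gives up its bond to nitrogen.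

The forecaster reasoned that C8 would be underbonded and short of electrons at the saddle point. It reasoned that an alkyl group on such a carbon should donate electron density and stabilise the saddle point against the reactant. The forecaster thought that a single methyl group would be a weak donor and that charge separation should be limited, so the effect was expected to be small. The methyl member was therefore expected to have the barrier that lies below the other.

Now the energies are needed, and what follows is electronic energy at B3LYP-D3/TZVP in the gas phase wherever nothing else is named, with each barrier counted from the reactant as the data set optimised it on its own. The energies are the RGD1 data set's own, at B3LYP-D3/TZVP; the set assigned each saddle point to its reaction with a trained classifier and reports no path followed from any of them at a DFT level; bond orders and charges are ours, at B3LYP-D3(BJ)/def2-SVP on the data set's geometries. On the difference between the members, the calculation gives that the barrier in electronic energy at B3LYP-D3/TZVP in the gas phase (above the reactant as the data set optimised it on its own) of the methyl member lies 1.1 kcal/mol below that of the hydrogen member. On which member it is: the blind forecast that the methyl member would have the lower barrier holds: the barrier in electronic energy at B3LYP-D3/TZVP in the gas phase (above the reactant as the data set optimised it on its own) for the hydrogen member, 77.1 kcal/mol, is higher than that for the methyl member, 76.0 kcal/mol. On the size of the gap: the blind forecast of 2.0 kcal/mol for the gap by which the methyl member would lie below the other, both barriers taken in electronic energy at B3LYP-D3/TZVP in the gas phase (above the reactant as the data set optimised it on its own), came out 0.9 kcal/mol too large, which counts as a hit.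

Next come the two transition states, and here by bond order is meant the Wiberg bond order in the IAO basis, by charge the IAO charge, at B3LYP-D3(BJ)/def2-SVP on the data set's geometries. The group stands on C8. The bond to ask about next is C8-N6, set against C1-C7. For the one member, at the transition state of the methyl member, C8-N6 is less advanced than C1-C7. For the other, C1-C7 is further along than C8-N6 at the transition state of the hydrogen member. On the position of the saddle point, the calculation gives that the transition state is central in both members. Across the other quantities, the two members are about the same in the share of its change in bond order that C1-N6 has made, the share of its change in bond order that C1-C7 has made, the share of its change in bond order that C8-N6 has made, the charge on C1, the charge on C7 and the charge on N6, all at the transition state. The atom that carries the change is C8 itself, and there the charge on C8 at the transition state of the hydrogen member, -0.24 e, is more negative than that at the transition state of the methyl member, -0.09 e. For the product side, the calculation gives that the reaction energy in electronic energy at B3LYP-D3/TZVP in the gas phase (between the molecules of the two sides, each as the data set optimised it on its own) for the hydrogen member, 32.6 kcal/mol, and that for the methyl member, 33.4 kcal/mol, are about the same.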